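`[F:4][C:8][F:3].COC(C)(C)[C:6]#[CH:7]`

Let us look at what sits on the reacting atoms. C8 carries two fluorines, F3 and F4, and nothing else. C7 carries one hydrogen. C6 carries a carbon that bears two methyl groups and a methoxy group, and a triple bond joins C6 to C7. We put the step on the board: `[F:4][C:8][F:3].COC(C)(C)[C:6]#[CH:7]>>COC(C)(C)[C:6]1=[CH:7][C:8]1([F:4])[F:3]`. Reading across, C8-C7 and C8-C6 form, and the link between C6 and C7 is drawn double on the right. The ring on the right holds three carbons, and both fluorines stay on one ring carbon. The step drawn here, read from left to right, is an addition of a singlet carbene to an alkyne (a cyclopropene forms).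

What would one expect from these structures alone? The forecaster pictured C8 as a singlet with a filled lone pair and an empty orbital. It reasoned that the fluorine lone pairs would feed that empty orbital and leave the carbene sluggish. The forecaster expected the alkyne pi bond to give density to that orbital at a real cost. The alkyl branch on C6 should help the carbene slightly, and the methoxy group should pull the other way, so the net push should be small. Hindrance from that branch should add only slightly, since the carbene could lean toward the hydrogen end.

The forecaster also weighed the overall energy. It reasoned that two new carbon-carbon bonds for one pi bond would be a clear gain. It judged that a small ring holding a double bond would cost energy, and it argued that the carbene carbon would give up its fluorine stabilization on becoming tetrahedral. The balance should still lie downhill.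

Now we need energies on the board. Energies are given in electronic energy at ωB97M-V/def2-TZVP//B3LYP-D3(BJ)/def2-SVP in the gas phase and a barrier is counted from the separated molecules, unless something else is named. How high is the climb? The calculation finds a barrier of 12.0 kcal/mol at ωB97M-V/def2-TZVP//B3LYP-D3(BJ)/def2-SVP in the gas phase, in electronic energy, above the separated molecules. On that height, the blind forecast of 10.0 kcal/mol for the barrier in electronic energy above the separated molecules at ωB97M-V/def2-TZVP//B3LYP-D3(BJ)/def2-SVP in the gas phase lies 2.0 kcal/mol under the calculated value and counts as a hit.

Let us keep the structures and change the functional. Level after level on the same structures (the saddle point and the minima on both sides, from B3LYP-D3(BJ)/def2-SVP), the barrier in electronic energy above the separated molecules in the gas phase reads 4.9 kcal/mol at B3LYP-D3(BJ)/def2-SVP, 8.8 kcal/mol at M06-2X/6-311+G(d,p), 3.3 kcal/mol at PBE0-D3(BJ)/def2-SVP, 9.9 kcal/mol at ωB97X-D/6-311+G(d,p) and 12.0 kcal/mol at ωB97M-V/def2-TZVP. We can write each one beside the geometry's own number. With B3LYP-D3(BJ)/def2-SVP as the reference, M06-2X/6-311+G(d,p)//B3LYP-D3(BJ)/def2-SVP gives a barrier, counted from the separated molecules, that is 3.9 kcal/mol higher, in electronic energy in the gas phase. Next on the board, with B3LYP-D3(BJ)/def2-SVP as the reference, PBE0-D3(BJ)/def2-SVP//B3LYP-D3(BJ)/def2-SVP gives a barrier, counted from the separated molecules, that is 1.6 kcal/mol lower, in electronic energy in the gas phase. And for the remaining one, with B3LYP-D3(BJ)/def2-SVP as the reference, ωB97X-D/6-311+G(d,p)//B3LYP-D3(BJ)/def2-SVP gives a barrier, counted from the separated molecules, that is 5.0 kcal/mol higher, in electronic energy in the gas phase.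

Where does the step lead? We write down a reaction energy of -48.4 kcal/mol at ωB97M-V/def2-TZVP//B3LYP-D3(BJ)/def2-SVP in the gas phase, in electronic energy, between the minima at the two ends of the path. Beside it we note a reaction energy of -53.4 kcal/mol at B3LYP-D3(BJ)/def2-SVP in the gas phase, in electronic energy, between the minima at the two ends of the path. The board also carries a reaction energy of -51.1 kcal/mol at ωB97M-V/def2-TZVP//B3LYP-D3(BJ)/def2-SVP in the gas phase, in electronic energy, between the separate, relaxed molecules of the two sides. The blind forecast of -45.0 kcal/mol for the reaction energy in electronic energy between the separate, relaxed molecules of the two sides at ωB97M-V/def2-TZVP//B3LYP-D3(BJ)/def2-SVP in the gas phase lies 6.1 kcal/mol over the calculated value.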